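Two bonds are at stake in `C1COC(C[CH2:9][N+:6]#[C-:5])O1>>C1COC(C[CH2:9][C:5]#[N:6])O1`: C9-C5 forms and C9-N6 breaks. Take the left structure, `[C-:5]#[N+:6][CH2:9]CC1OCCO1`, piece by piece. Its ring is a five-membered acetal with two oxygens, and the carbon between those oxygens carries a chain of two methylene groups. The end methylene of that chain is C9, and on the left it is joined to N6, the nitrogen of an isocyano group. That nitrogen bears a formal plus charge and the terminal carbon C5 a formal minus charge, with a triple bond between the two. Now the right structure, `[N:6]#[C:5][CH2:9]CC1OCCO1`. Here C9 is joined to C5, the carbon of a cyano group, N6 is the terminal atom, and both formal charges are gone. The two atoms of the group stay joined by a triple bond on both sides of the arrow, so the group keeps its atoms and its attachment to the chain changes from one end to the other. Nothing is added and nothing leaves: the two structures are isomers. The ring oxygens, the acetal carbon and the middle methylene carry the same bonds on both sides of the arrow. For someone who makes molecules, the drawing is simple: a carbon-nitrogen bond is lost and a carbon-carbon bond takes its place. How high is the climb from the left structure to the right one? The path runs through one saddle point, with a minimum at each end.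

Each number in a solvent rests on single points at the gas-phase geometries, in electronic energy at B3LYP-D3(BJ)/def2-SVP, and is set against the gas phase; the barrier is counted from the minimum at the reactant end of the path; up to 0.5 kcal/mol counts as about the same. For this exchange of partners at C9, the calculation finds a barrier of 43.5 kcal/mol in the gas phase. The two ends of that climb are the drawn structures, with C9 joined to N6 on the left and to C5 on the right. Acetonitrile raises the barrier by 0.4 kcal/mol in the conductor-like model and lowers it by 0.2 kcal/mol in SMD: both count as about the same as in the gas phase. Toluene raises the barrier by 0.2 kcal/mol in the conductor-like model and lowers it by 0.1 kcal/mol in SMD: both count as about the same as in the gas phase. In the conductor-like model the barrier comes out about the same in acetonitrile and in toluene: 0.2 kcal/mol apart. Charges are IAO charges. The labelled atoms are C9, the end methylene carbon of the chain, and N6 and C5, the nitrogen and the terminal carbon of the isocyano group as drawn on the left; at them C9-N6 breaks and C9-C5 forms. Signs aside, the labelled atoms bear about as much charge at the transition state as at the reactant end of the path. Take 100 steps computed alike whose labelled atoms bear about as much charge, signs aside, at the transition state: acetonitrile in the conductor-like model lowers the barrier in 51 of them, leaves it about the same in 33 and raises it in 16; this step is among the 33 with about the same barrier; in SMD acetonitrile leaves this step's barrier about the same.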